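Question: how high is the barrier of the cycloaddition of `[CH2:1]=[CH:3]/[CH:7]=[CH:4]/OC(C)=O` to `CN1C(=O)[CH:2]=[CH:6]C1=O` when the same optimised structures are evaluated at several levels of theory?

At the saddle point the reacting atoms C1, C3, C7, C4, C6 and C2 form a ring of six, and its shape is endo. The diene `CC(=O)O/[CH:4]=[CH:7]/[CH:3]=[CH2:1]` carries the acetoxy group on C4 and has a methylene end at C1. In the second reactant, `CN1C(=O)[CH:2]=[CH:6]C1=O`, the atoms C2 and C6 are joined by the double bond of a five-membered imide ring. Two bonds form, C1-C2 and C4-C6. Inside the diene, C1-C3 drops to a single bond, C7-C4 drops to a single bond, and C3-C7 rises to a double bond. C2-C6 drops to a single bond. The product `CC(=O)O[C@@H:4]1[CH:7]=[CH:3][CH2:1][C@@H:2]2C(=O)N(C)C(=O)[C@@H:6]21` holds a new cyclohexene ring that shares the atoms C2 and C6 with the imide ring.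

The saddle point and the minima on both sides were optimised at B3LYP-D3(BJ)/def2-SVP in the gas phase; every other level is a single point on those structures. What barrier does each level give? What reaction energy belongs to each? By how much does each barrier differ from that of the geometry's own level?

A convention comes before any energy: energies are given in electronic energy at B3LYP-D3(BJ)/def2-SVP in the gas phase, unless something else is named, and a barrier is counted from the separated molecules.

For the barriers, keeping the structures of the saddle point and of the minima on both sides as B3LYP-D3(BJ)/def2-SVP gave them, the barrier in electronic energy above the separated molecules in the gas phase is 0.8 kcal/mol at B3LYP-D3(BJ)/def2-SVP, 14.4 kcal/mol at B3LYP/def2-SVP, 6.2 kcal/mol at B3LYP-D3(BJ)/def2-TZVP and 5.1 kcal/mol at ωB97X-D/def2-SVP.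

Next come the reaction energies. At the geometry's own level the calculation finds a reaction energy of -49.4 kcal/mol in electronic energy between the separate, relaxed molecules of the two sides at B3LYP-D3(BJ)/def2-SVP in the gas phase. With the dispersion term left out there is a reaction energy of -38.0 kcal/mol in electronic energy between the separate, relaxed molecules of the two sides at B3LYP/def2-SVP//B3LYP-D3(BJ)/def2-SVP in the gas phase. The second basis set yields a reaction energy of -40.4 kcal/mol in electronic energy between the separate, relaxed molecules of the two sides at B3LYP-D3(BJ)/def2-TZVP//B3LYP-D3(BJ)/def2-SVP in the gas phase. The remaining level has a reaction energy of -57.4 kcal/mol in electronic energy between the separate, relaxed molecules of the two sides at ωB97X-D/def2-SVP//B3LYP-D3(BJ)/def2-SVP in the gas phase.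

The shifts of the barrier are taken in the same order of levels. In electronic energy in the gas phase, the change from B3LYP-D3(BJ)/def2-SVP to B3LYP/def2-SVP//B3LYP-D3(BJ)/def2-SVP raises the barrier, counted from the separated molecules, by 13.6 kcal/mol. In electronic energy in the gas phase, the change from B3LYP-D3(BJ)/def2-SVP to B3LYP-D3(BJ)/def2-TZVP//B3LYP-D3(BJ)/def2-SVP raises the barrier, counted from the separated molecules, by 5.5 kcal/mol. In electronic energy in the gas phase, the change from B3LYP-D3(BJ)/def2-SVP to ωB97X-D/def2-SVP//B3LYP-D3(BJ)/def2-SVP raises the barrier, counted from the separated molecules, by 4.4 kcal/mol. Outside that comparison, ωB97M-V/def2-TZVP, which benchmarks usually find more accurate, gives this step a barrier of 8.4 kcal/mol and a reaction energy of -50.8 kcal/mol on the same geometries.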